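In `CO[B:6](OC)[CH2:2][C:1]#[C:8]c1ccncc1.[CH2:7]=[O:9]>>CO[B:6](OC)[O:9][CH2:7][C:8](c1ccncc1)=[C:1]=[CH2:2]`, which bonds have to be made and which broken, and what is each molecule on the two sides?

Two bonds have to be made, C8-C7 and B6-O9, and one has to be broken, C2-B6. The step drawn here, read from left to right, is a propargylboration of an aldehyde, in which the far end of the triple bond takes the carbonyl carbon over a ring of six.

Let us take the left side slowly. One molecule, `CO[B:6]([CH2:2][C:1]#[C:8]c1ccncc1)OC`, is a boronic ester. Its boron, B6, bears two methoxy groups and the methylene carbon C2. C2 is joined to C1, one end of the triple bond. The other end, C8, carries a pyridine ring, attached through the ring carbon opposite the nitrogen. The partner, `[CH2:7]=[O:9]`, is formaldehyde: C7 is its carbonyl carbon, bearing two hydrogens, and O9 is its oxygen.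

The right side holds one molecule, `[CH2:2]=[C:1]=[C:8]([CH2:7][O:9][B:6](OC)OC)c1ccncc1`. C7 is now a methylene carbon bonded to C8 and O9, and O9-C7 drops to a single bond. B6 has no bond to carbon on this side: it bears three oxygens, the two of the methoxy groups and O9. The product is a borate ester. C1-C2 rises to a double bond, and C8-C1, a triple bond on the left, is a double bond on the right. C8, C1 and C2 form an allene. C2 is its terminal methylene carbon, with two hydrogens, and C8 is its substituted end, where C7 now stands beside the pyridine ring.

Geometries, harmonic frequencies and energies are all computed at B3LYP-D3(BJ)/def2-SVP in the gas phase; in this class two molecules become one; the two reaction energies told here are taken between the separate, relaxed molecules of the two sides, as the product side's energy less the reactant side's. In electronic energy the reaction energy is -51.0 kcal/mol, with zero-point energy -46.8 kcal/mol: this step's correction comes to +4.2 kcal/mol. Every vibration keeps some energy even at absolute zero, its zero-point energy; one molecule made from two has more vibrations than the two had together. Leaving the class aside and counting all 22,029 computed steps in which two molecules become one, none larger than 28 non-hydrogen atoms, the median correction is +4.5 kcal/mol, four in five from +3.4 kcal/mol to +5.6 kcal/mol; so a step of no known class is estimated by its electronic reaction energy plus 4.5 kcal/mol, with 1.1 kcal/mol as the margin. That margin comes from the classes counted, most of them cycloadditions, and holds less often outside them. +3.6 kcal/mol is the median correction of 34 counted steps of this one class; four in five of them lie from +3.1 kcal/mol to +4.2 kcal/mol; the step told here stands at the upper end of that range. On a further step of the class the estimate of the reaction energy with zero-point energy is its electronic reaction energy plus 3.6 kcal/mol, give or take 0.6 kcal/mol (how far that range reaches from its median); a margin here is on the correction alone, not on the reaction energy's own accuracy. On this step, by the count of molecules alone, -51.0 kcal/mol plus 4.5 kcal/mol gives -46.5 kcal/mol, 0.3 kcal/mol from the computed -46.8 kcal/mol: inside the count's margin of 1.1 kcal/mol. The class's rule yields -51.0 kcal/mol plus 3.6 kcal/mol, that is -47.4 kcal/mol, and leaves 0.6 kcal/mol to the computed -46.8 kcal/mol: inside the class's margin of 0.6 kcal/mol; here the coarser rule comes nearer.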